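`CCO/[CH:3]=[CH:7]/[CH:5]=[CH:8]/CCC[CH:2]=[CH2:9]`

An ethoxy group sits on C3, at one end of the four-carbon chain C3, C7, C5, C8. The double bonds of this chain lie between C3 and C7 and between C5 and C8. At the other end, C8 carries a tether of three methylene groups. The tether ends at C2, which is doubly bonded to the terminal carbon C9.

The reaction is `CCO/[CH:3]=[CH:7]/[CH:5]=[CH:8]/CCC[CH:2]=[CH2:9]>>CCO[C@@H:3]1[CH2:9][C@H:2]2CCC[C@@H:8]2[CH:5]=[CH:7]1`.

The step drawn here, read from left to right, is an intramolecular Diels-Alder reaction.

Two bonds form, C8-C2 and C3-C9. C5-C7 rises to a double bond, while C8-C5, C7-C3 and C2-C9 each drop to a single bond. The drawn product has a six-membered ring fused to a five-membered ring. At the transition state the ring fusion is trans.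

From the structures one would expect the whole motion to run in one stage through a single transition state. The forecaster reasoned that the ethoxy group would push density to the far end at C8. It reasoned that the short tether would also hold C8 and C2 closest, so C8-C2 should change before C3-C9. The forecaster thought that the plain alkene would give little electronic help, and that the trans fusion would force the tether into an extended geometry. It argued that both would push the barrier up. The forecaster judged that the transition state would be central, with the forming bonds near the midpoint of their change.

Unless the sentence names something else, read every energy as electronic energy at B3LYP-D3(BJ)/def2-SVP in the gas phase and every barrier as measured from the minimum at the reactant end of the path. Bond orders are Wiberg bond orders in the IAO basis.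

Take the pair C8 and C2 and the pair C3 and C9 on the climb. 27% into the stretch of the path in which the bonds change, the electronic energy at B3LYP-D3(BJ)/def2-SVP in the gas phase stands at 16.0 kcal/mol above the minimum at the reactant end of the path; C8-C2 is 2.37 Å long (bond order 0.16), C3-C9 is 2.47 Å long (0.14).

Where does the transition state lie? The transition state is reached at 47% of the stretch of the path in which the bonds change. The blind forecast that the transition state would be central does not hold: early or late is judged here by the bond orders: on average the two forming bonds have come 38% of their way at the transition state (early under 40%, late over 60%), which makes it early; the place on the way, in per cent of the stretch, is a second measure.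

Do C8-C2 and C3-C9 change together or one after the other? The blind forecast that C8-C2 would change before C3-C9 along the path stays open: the calculation does not settle it. C8-C2 is half changed at 53% of the stretch of the path in which the bonds change, and C3-C9 is half changed at 55% of that stretch.

How many stages does the path have? The blind forecast that the path would run in one stage holds: the path has a single stage.

How high is the barrier? The calculation arrives at a 24.5 kcal/mol barrier in electronic energy above the minimum at the reactant end of the path at ωB97M-V/def2-TZVP//B3LYP-D3(BJ)/def2-SVP in the gas phase. Beside it stands a 20.3 kcal/mol barrier in electronic energy above the minimum at the reactant end of the path at B3LYP-D3(BJ)/def2-SVP in the gas phase. The blind forecast of 27.0 kcal/mol for the barrier in electronic energy above the minimum at the reactant end of the path at B3LYP-D3(BJ)/def2-SVP in the gas phase was 6.7 kcal/mol too high.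

Past the transition state, the atoms to watch remain C8, C2, C3 and C9. 99% into the stretch of the path in which the bonds change, the electronic energy at B3LYP-D3(BJ)/def2-SVP in the gas phase stands at 17.5 kcal/mol below the minimum at the reactant end of the path; C8-C2 is 1.60 Å long (bond order 0.94), C3-C9 is 1.70 Å long (0.92).

The path goes on beyond the point at 99% of that stretch: the energy there is still 13.1 kcal/mol above the minimum at the product end of the path. The step has a -30.6 kcal/mol reaction energy in electronic energy between the minima at the two ends of the path at B3LYP-D3(BJ)/def2-SVP in the gas phase.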